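Which bonds change in `[N-:3]=[N+:6]=[O:8].C[Si](C)(C)C[C:1]#[CH:9]>>C[Si](C)(C)C[c:1]1[o:8][n:6][n:3][cH:9]1`, and how high is the barrier of this step? The ring of atoms in which the bonds change runs, at the saddle point, through five atoms: C1, C9, N3, N6 and O8. As drawn, from left to right, this step is a 1,3-dipolar cycloaddition of nitrous oxide to an alkyne. Nitrous oxide is drawn as an open chain of three atoms: N3 at one end carries the formal negative charge, N6 in the middle carries the formal positive charge, and O8 at the other end is joined to N6 by a double bond, as N3 is. The alkyne is terminal: C9 bears one hydrogen atom, and C1 bears a methylene group, whose carbon is joined to a silicon atom that also carries three methyl groups. Two bonds form: O8-C1 joins the oxygen end of the chain to the substituted alkyne carbon, and N3-C9 joins the nitrogen end to the alkyne carbon that bears hydrogen. O8-N6 drops to a single bond. C1-C9, a triple bond in the alkyne, is drawn as a double bond in the product. The new ring of the product is neutral as drawn: O8 now bears C1 and N6, and N3 now bears C9 and N6. In this class two molecules meet at the saddle point; its barriers here are measured from the separated molecules, at B3LYP-D3(BJ)/def2-SVP, on that level's own geometries and harmonic frequencies, each gas ideal at 1 atm, 298.15 K. Zero-point energy, thermal enthalpy and entropy all change on the way up; the first two changes, and minus the temperature times the third, make the electronic barrier a free energy of activation. This step's correction, +11.1 kcal/mol, is the barrier in free energy, 32.9 kcal/mol, less the electronic barrier, 21.8 kcal/mol. +11.0 kcal/mol is the entropy term by itself: where two molecules moved and turned freely, one unit does so at the saddle point, and the rest has become vibration. The corrections of 119 counted steps of the class have a median of +11.0 kcal/mol; four fifths lie from +10.5 kcal/mol to +12.3 kcal/mol; the step told here lies inside that range. With 11.0 kcal/mol added, the electronic barrier met the barrier in free energy within 1.3 kcal/mol in at least four of five counted steps; the same serves for a further step of the class. On this step the rule predicts 32.8 kcal/mol, the calculation finds 32.9 kcal/mol, 0.1 kcal/mol away, inside the margin.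

How often such an estimate holds was counted on some computed cases of the class; for further cases it may hold less often.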